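`COC(=O)[CH:1]=[N+:4]=[N-:5].Clc1ccccc1C[C:7]#[CH:8]`

Five atoms, C1, N4, N5, C7 and C8, make up the ring in which the bonds change in `COC(=O)[CH:1]=[N+:4]=[N-:5].Clc1ccccc1C[C:7]#[CH:8]>>COC(=O)[C@@H:1]1[N:4]=[N:5][C:7](Cc2ccccc2Cl)=[CH:8]1`. The step drawn here, read from left to right, is a 1,3-dipolar cycloaddition of a diazo compound to an alkyne. On the left, C1 carries the ester group and one hydrogen and is joined to the chain of N4 and N5. C7 carries the methylene group that links the alkyne to the chlorinated benzene ring, and C8 is the terminal carbon with its hydrogen. Two bonds form, C1-C8 and N5-C7. C1-N4 drops to a single bond, and C8-C7 drops to a double bond. In the product ring, C1 is the one saturated carbon.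

How high is the saddle point between these two ends? From which point on the path is that height counted? And how does the figure respond to another level of theory or to a solvent model?

A number needs a convention: unless something else is named, an energy here is an electronic energy at ωB97M-V/def2-TZVP on geometries from B3LYP-D3(BJ)/def2-SVP in the gas phase and a barrier is counted from the separated molecules. On that footing the calculation gives a barrier of 19.5 kcal/mol above the separated molecules, in electronic energy at ωB97M-V/def2-TZVP//B3LYP-D3(BJ)/def2-SVP in the gas phase.

The separated molecules are one possible zero. The minimum at the reactant end of the path is the complex of the two partners, a starting point of its own. For the same saddle point, the calculation then yields a barrier of 25.5 kcal/mol above the complex of the two partners, in electronic energy at ωB97M-V/def2-TZVP//B3LYP-D3(BJ)/def2-SVP in the gas phase. The distance between the two zeros can also be read at the level of the geometries: counted from the complex of the two partners the barrier in electronic energy at B3LYP-D3(BJ)/def2-SVP in the gas phase is 8.5 kcal/mol higher than counted from the separated molecules. The depth of the complex is no sharp number here: in a double-zeta basis close partners borrow each other's basis functions, and that lowers both the complex and the transition state by a few kcal/mol against the separated molecules.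

The choice of zero is one axis of the comparison, and the method is another. One set of structures, the saddle point and the minima on both sides as optimised at B3LYP-D3(BJ)/def2-SVP, gives a barrier in electronic energy above the separated molecules in the gas phase of 14.4 kcal/mol at B3LYP-D3(BJ)/def2-SVP, 18.4 kcal/mol at B3LYP-D3(BJ)/def2-TZVP, 19.5 kcal/mol at M06-2X/6-311+G(d,p), 22.7 kcal/mol at ωB97X-D/def2-TZVP and 19.5 kcal/mol at ωB97M-V/def2-TZVP. Three comparisons come next. The first comparison concerns the basis set: going from B3LYP-D3(BJ)/def2-SVP to B3LYP-D3(BJ)/def2-TZVP//B3LYP-D3(BJ)/def2-SVP, in electronic energy in the gas phase, raises the barrier, counted from the separated molecules, by 4.0 kcal/mol. The second concerns a different functional and basis: going from B3LYP-D3(BJ)/def2-SVP to M06-2X/6-311+G(d,p)//B3LYP-D3(BJ)/def2-SVP, in electronic energy in the gas phase, raises the barrier, counted from the separated molecules, by 5.1 kcal/mol. The third has the same reference: going from B3LYP-D3(BJ)/def2-SVP to ωB97X-D/def2-TZVP//B3LYP-D3(BJ)/def2-SVP, in electronic energy in the gas phase, raises the barrier, counted from the separated molecules, by 8.3 kcal/mol.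

The solvent models come last, two for each of two solvents. For the polar nitrile solvent, at B3LYP-D3(BJ)/def2-SVP, in electronic energy, a conductor-like polarizable continuum model of acetonitrile in place of the gas phase raises the barrier, counted from the separated molecules, by 1.7 kcal/mol. Its second model gives another value: at B3LYP-D3(BJ)/def2-SVP, in electronic energy, the SMD (solvation model based on density) continuum model of acetonitrile in place of the gas phase moves the barrier, counted from the separated molecules, by 0.7 kcal/mol: the two values count as about the same. The aromatic solvent receives the same treatment: at B3LYP-D3(BJ)/def2-SVP, in electronic energy, a conductor-like polarizable continuum model of toluene in place of the gas phase moves the barrier, counted from the separated molecules, by 1.0 kcal/mol: the two values count as about the same. The other model completes the set: at B3LYP-D3(BJ)/def2-SVP, in electronic energy, the SMD (solvation model based on density) continuum model of toluene in place of the gas phase moves the barrier, counted from the separated molecules, by 0.6 kcal/mol: the two values count as about the same.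

There remains the question of where the step leads. The path has a reaction energy that comes to -38.9 kcal/mol between the minima at the two ends of the path, in electronic energy at B3LYP-D3(BJ)/def2-SVP in the gas phase. The step shows a reaction energy that comes to -43.2 kcal/mol between the minima at the two ends of the path, in electronic energy at ωB97M-V/def2-TZVP//B3LYP-D3(BJ)/def2-SVP in the gas phase.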